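In `CC(=O)[C:3]#[N+:6][O-:8]` the carbon C3 carries an acetyl group on one side and is joined to N6 on the other, and N6 bears the formally negative O8. In `[CH:1]#[C:4]C1CC1` the terminal carbon C1 carries a hydrogen, while C4 bears a cyclopropyl ring. Two bonds form in one step: C3-C1 forms and O8-C4 closes, so that the reacting atoms make up a ring of five atoms at the transition state and the product is `CC(=O)c1cc(C2CC2)on1`.

The forecaster reasoned that the acetyl group makes the dipole electron poor and should strengthen its interaction with the filled orbital of the alkyne. It thought that the cyclopropyl group, as a donor, would help in the same direction. The forecaster assumed that the cyclopropyl ring would hardly stand in the way of the incoming oxygen. The forecaster judged that an alkyne should react somewhat less readily than an alkene. For the reaction energy the forecaster argued that exchanging two pi bonds for two sigma bonds should release much energy, and that the stable five-membered heteroaromatic ring would add to it.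

A convention comes before any energy: barriers are counted from the separated molecules; unless something else is named they are given in electronic energy, in the gas phase, at ωB97M-V/def2-TZVP//B3LYP-D3(BJ)/def2-SVP. For this saddle point the calculation gives a 10.2 kcal/mol barrier in electronic energy above the separated molecules at ωB97M-V/def2-TZVP//B3LYP-D3(BJ)/def2-SVP in the gas phase. On the height of the climb, the blind forecast of 11.0 kcal/mol for the barrier in electronic energy above the separated molecules at ωB97M-V/def2-TZVP//B3LYP-D3(BJ)/def2-SVP in the gas phase lies 0.8 kcal/mol over the calculated value and counts as a hit. The step as a whole has a -90.5 kcal/mol reaction energy in electronic energy between the separate, relaxed molecules of the two sides at ωB97M-V/def2-TZVP//B3LYP-D3(BJ)/def2-SVP in the gas phase. The blind forecast of -70.0 kcal/mol for the reaction energy in electronic energy between the separate, relaxed molecules of the two sides at ωB97M-V/def2-TZVP//B3LYP-D3(BJ)/def2-SVP in the gas phase lies 20.5 kcal/mol over the calculated value.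

The same saddle point can be quoted in other kinds of energy. Zero-point energy is the vibrational energy that a molecule keeps even in its lowest vibrational state. As for this correction, going from electronic energy to electronic energy with zero-point energy at B3LYP-D3(BJ)/def2-SVP in the gas phase moves the barrier, counted from the separated molecules, by 0.3 kcal/mol, which counts as about the same. For the thermal step that comes next, going from electronic energy to enthalpy at B3LYP-D3(BJ)/def2-SVP in the gas phase moves the barrier, counted from the separated molecules, by 0.1 kcal/mol, which counts as about the same. With the harmonic free energy, going from electronic energy to free energy (harmonic, 1 atm) at B3LYP-D3(BJ)/def2-SVP in the gas phase raises the barrier, counted from the separated molecules, by 11.8 kcal/mol. Once the low modes are treated after Grimme and the standard state is set to a concentration, the result is a 21.2 kcal/mol barrier in free energy (low modes after Grimme, 1 M) above the separated molecules at ωB97M-V/def2-TZVP//B3LYP-D3(BJ)/def2-SVP in the gas phase.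

There remains the question of where the count begins. The two molecules can meet ahead of the saddle point, and the computed climb is then a 14.0 kcal/mol barrier in electronic energy above the complex of the two partners at ωB97M-V/def2-TZVP//B3LYP-D3(BJ)/def2-SVP in the gas phase.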